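`C[N+:1](=[CH2:6])[CH-:9]/[CH:8]=[C:7](/c1ccccc1)[CH3:3]`

Notes to self on this hydrogen shift. C3 is a methyl carbon on C7, and C7 also bears a phenyl group and is double-bonded to C8. C6 is a methylene carbon double-bonded to N1, and N1 also bears a methyl group and C9. C9 holds one hydrogen and the formal minus charge, and N1 holds the formal plus charge. The step as drawn: `C[N+:1](=[CH2:6])[CH-:9]/[CH:8]=[C:7](/c1ccccc1)[CH3:3]>>C[N:1]([CH3:6])/[CH:9]=[CH:8]\[C:7](c1ccccc1)=[CH2:3]`. As drawn, from left to right, this step is a [1,6] shift of hydrogen from a methyl group, cis to the dipole on the far carbon of the vinyl group, to the methylene end of a vinyl azomethine ylide, giving an N-methyl-1-aminodiene. The left side is a neutral molecule with two opposite formal charges. The right side has no formal charges: N1 is an amine nitrogen with three single bonds, to its methyl group, to C6 and to C9, and C9 is one end of a diene running through C8 and C7 to C3. The new bond on the product side is H3-C6, and the one that is gone is H3-C3. H3 passes from C3 to C6. C6 ends as a second methyl group on N1, and C3 ends as a methylene end on C7. N1-C6 drops to a single bond, and C7-C8 drops to a single bond. C8-C9 rises to a double bond, and C3-C7 rises to a double bond. As drawn, N1 and C7 are cis across C8-C9 in the product. The energies are electronic, in the gas phase; by reaction energy is meant the difference between the reactant and the product, each at its lowest located minimum; the two levels differ in how the energy is computed, not in the structures: the geometries are those of B3LYP-D3(BJ)/def2-SVP. For this step the calculation gives a reaction energy of -18.6 kcal/mol at B3LYP-D3(BJ)/def2-SVP and of -24.2 kcal/mol at ωB97M-V/def2-TZVP; the shift is -5.6 kcal/mol. Over 127 counted steps of this class, the same change of level shifts the reaction energy by -4.5 kcal/mol in the median, by -5.7 kcal/mol to -3.3 kcal/mol in eight of ten; this step is among those counted and lies inside that span. For a further step of this class, take 4.5 kcal/mol off the value at B3LYP-D3(BJ)/def2-SVP, and the result estimates that step's reaction energy at ωB97M-V/def2-TZVP, usually to within 1.2 kcal/mol (how far that span reaches from its median); it is the shift's spread that the margin measures: how near either level comes to the true value is another matter. For this step the rule yields -18.6 kcal/mol less 4.5 kcal/mol, that is -23.1 kcal/mol, against -24.2 kcal/mol at ωB97M-V/def2-TZVP; the two values lie 1.1 kcal/mol apart, inside the margin; without the median shift the two values lie 5.6 kcal/mol apart.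

How often such an estimate holds was counted on some computed cases of the class; for further cases it may hold less often.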